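Let us put the step on the board and read it slowly: `c1ccc(/[C:1]([CH3:9])=[CH:8]/[CH:5]=[O:7])nc1>>c1ccc([C:1](=[CH2:9])/[CH:8]=[CH:5]\[OH:7])nc1`. C1 carries three things: the pyridine ring, joined through the ring carbon next to nitrogen; the methyl carbon C9; and the double bond to C8. C8 is joined to C5, the aldehyde carbon, and C5 holds the carbonyl oxygen O7. H9 is one of the three hydrogens on C9. On the right of the arrow, the former H9 stands on O7, C9 is a terminal methylene carbon, and the pyridine ring is drawn as it was. Reading across the arrow, H9-C9 breaks and H9-O7 forms. C9-C1 rises to a double bond, and C1-C8 drops to a single bond. C8-C5 rises to a double bond, and C5-O7 drops to a single bond.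

As drawn, from left to right, this step is a [1,5] sigmatropic shift of hydrogen from a methyl group, cis to the carbonyl group, to the oxygen of an enone or enal, giving a dienol.

Several questions stay open on the board. How high is the saddle point between these two ends? How far does that height move when we keep the structures and change the level of theory? How far does it move with the medium? And where does the step land?

Any height needs a convention: here the level is ωB97M-V/def2-TZVP//B3LYP-D3(BJ)/def2-SVP in the gas phase, energies are told in electronic energy and a barrier is measured from the reactant at its lowest located minimum, save where something else is named. In the calculation, the passage of H9 from C9 to O7 has a barrier that comes to 30.4 kcal/mol in electronic energy above the reactant at its lowest located minimum at ωB97M-V/def2-TZVP//B3LYP-D3(BJ)/def2-SVP in the gas phase.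

It is one saddle point, so what do other levels make of it? Level after level on the same structures (the saddle point and the minima on both sides, from B3LYP-D3(BJ)/def2-SVP), the barrier in electronic energy above the reactant at its lowest located minimum in the gas phase reads 28.7 kcal/mol at B3LYP-D3(BJ)/def2-SVP, 29.1 kcal/mol at B3LYP-D3(BJ)/def2-TZVP, 29.9 kcal/mol at M06-2X/def2-TZVP, 26.8 kcal/mol at PBE0-D3(BJ)/def2-TZVP and 30.4 kcal/mol at ωB97M-V/def2-TZVP.

Now we take the others in turn against the level that produced the geometries. From B3LYP-D3(BJ)/def2-SVP to B3LYP-D3(BJ)/def2-TZVP//B3LYP-D3(BJ)/def2-SVP the barrier, counted from the reactant at its lowest located minimum, moves by 0.4 kcal/mol: the two values count as about the same; both barriers are in electronic energy in the gas phase. Next on the board, from B3LYP-D3(BJ)/def2-SVP to M06-2X/def2-TZVP//B3LYP-D3(BJ)/def2-SVP the barrier, counted from the reactant at its lowest located minimum, rises by 1.2 kcal/mol; both barriers are in electronic energy in the gas phase. The third pair is this one: from B3LYP-D3(BJ)/def2-SVP to PBE0-D3(BJ)/def2-TZVP//B3LYP-D3(BJ)/def2-SVP the barrier, counted from the reactant at its lowest located minimum, falls by 1.9 kcal/mol; both barriers are in electronic energy in the gas phase.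

The medium comes last, with two continuum models for each of two solvents. We begin with the first solvent: at B3LYP-D3(BJ)/def2-SVP, in electronic energy, a conductor-like polarizable continuum model of acetonitrile in place of the gas phase moves the barrier, counted from the reactant at its lowest located minimum, by 0.3 kcal/mol: the two values count as about the same. Its second model gives this: at B3LYP-D3(BJ)/def2-SVP, in electronic energy, the SMD (solvation model based on density) continuum model of acetonitrile in place of the gas phase moves the barrier, counted from the reactant at its lowest located minimum, by 0.2 kcal/mol: the two values count as about the same. We turn to the other solvent: at B3LYP-D3(BJ)/def2-SVP, in electronic energy, a conductor-like polarizable continuum model of toluene in place of the gas phase moves the barrier, counted from the reactant at its lowest located minimum, by 0.2 kcal/mol: the two values count as about the same. Its second model completes the four: at B3LYP-D3(BJ)/def2-SVP, in electronic energy, the SMD (solvation model based on density) continuum model of toluene in place of the gas phase moves the barrier, counted from the reactant at its lowest located minimum, by 0.3 kcal/mol: the two values count as about the same.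

Where does the dienol stand against the reactant? We write down a reaction energy of 10.0 kcal/mol in electronic energy between the minima at the two ends of the path at B3LYP-D3(BJ)/def2-SVP in the gas phase. We also write down a reaction energy of 7.7 kcal/mol in electronic energy between the minima at the two ends of the path at ωB97M-V/def2-TZVP//B3LYP-D3(BJ)/def2-SVP in the gas phase.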